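`C/[N:7]=[C:4](\C)[CH:1]=[C:5]=O`

Notes to self on one change. As drawn, both open chains have a methyl group on N7 and a methyl group on C4, with N7 double-bonded to C4. C4 is joined to C1, and C1 is double-bonded to the ketene carbon C5, which carries the oxygen. The hydrogen member is `C/[N:7]=[C:4](\C)[CH:1]=[C:5]=O`, with hydrogen on C1; the methyl member is `C/[N:7]=[C:4](\C)[C:1](C)=[C:5]=O`, with a methyl group on C1. That group is the one change. Both close to a four-membered ring holding N7, C4, C1 and C5, giving `C[C:4]1=[CH:1][C:5](=O)[N:7]1C` and `C[C:1]1=[C:4](C)[N:7](C)[C:5]1=O`. One bond forms, N7-C5. C1-C5 drops to a single bond, C4-C1 rises to a double bond, and C4-N7 drops to a single bond. C1 carries the changed group and stands next to C5, the atom that takes the new bond.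

The forecaster reasoned that a methyl group on C1 would feed electron density into the ketene and would make C5 a slightly poorer acceptor. The forecaster expected the methyl groups on C1 and C4 to be forced toward each other in the reactant, and it expected that contact to ease along the path. The forecaster judged that this easing should outweigh the electronic penalty. The forecaster reasoned that the two effects would partly cancel. It expected the methyl member to have the slightly lower barrier, with a small difference between the two.

What follows is electronic energy at ωB97M-V/def2-TZVP on geometries from B3LYP-D3(BJ)/def2-SVP in the gas phase wherever nothing else is named, with each barrier counted from the minimum at the reactant end of the path. On the direction of the effect, the blind forecast that the methyl member would have the lower barrier holds: the barrier in electronic energy above the minimum at the reactant end of the path at ωB97M-V/def2-TZVP//B3LYP-D3(BJ)/def2-SVP in the gas phase for the methyl member, 13.2 kcal/mol, is lower than that for the hydrogen member, 15.1 kcal/mol. The blind forecast of 1.5 kcal/mol for the gap by which the methyl member would lie below the other, both barriers taken in electronic energy above the minimum at the reactant end of the path at ωB97M-V/def2-TZVP//B3LYP-D3(BJ)/def2-SVP in the gas phase, came out 0.4 kcal/mol too small, which counts as a hit. Going from hydrogen to methyl on C1, the barrier in electronic energy above the minimum at the reactant end of the path at ωB97M-V/def2-TZVP//B3LYP-D3(BJ)/def2-SVP in the gas phase of the methyl member lies 1.9 kcal/mol below that of the hydrogen member.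

Now the transition state of each member, and the bond that closes the ring, N7-C5. By bond order is meant the Wiberg bond order in the IAO basis, at B3LYP-D3(BJ)/def2-SVP. Side by side, the share of its change in bond order that N7-C5 has made at the transition state of the hydrogen member, 51%, and that at the transition state of the methyl member, 47%, are about the same. As for position on the path, the transition state is central in both members. At the end of the step, the reaction energy in electronic energy between the minima at the two ends of the path at ωB97M-V/def2-TZVP//B3LYP-D3(BJ)/def2-SVP in the gas phase for the hydrogen member, 3.6 kcal/mol, is higher than that for the methyl member, -1.1 kcal/mol. Finally, the hydrogen member shows a 13.5 kcal/mol barrier in electronic energy above the minimum at the reactant end of the path at B3LYP-D3(BJ)/def2-SVP in the gas phase for the hydrogen member, and the methyl member shows an 11.4 kcal/mol barrier in electronic energy above the minimum at the reactant end of the path at B3LYP-D3(BJ)/def2-SVP in the gas phase for the methyl member.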